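`O=[C:4]=[CH2:3].CO[C:1]#[C:7]C`

Take nothing on trust, and begin with what is drawn. C1 carries the methoxy group and C7 carries a methyl group, and a triple bond joins these two carbons. C4 carries the oxygen of the ketene, and C3 is its methylene end. The reaction as drawn is `O=[C:4]=[CH2:3].CO[C:1]#[C:7]C>>CO[C:1]1=[C:7](C)[C:4](=O)[CH2:3]1`. As drawn, from left to right, this step is a [2+2] cycloaddition of a ketene with an alkyne to a cyclobutenone. Two bonds form, C3-C1 and C4-C7, while C1-C7 drops to a double bond and C3-C4 drops to a single bond. The drawn product has a four-membered ring.

What could a reader expect from that drawing alone? The forecaster reasoned that the methoxy group would polarise the triple bond. C7 should be electron rich, and C1 should take up positive charge. C4 should be the electrophilic carbon of the ketene. The forecaster concluded that C7 would attack C4 first; C3 would then swing round onto C1. It thought that C4-C7 would stand clearly in front at the transition state, with C3-C1 lagging. The forecaster reasoned that charge stabilised at both ends would let a separated geometry linger, and that the path would run in two stages through one transition state. The pairing of an electron-rich alkyne with an electron-poor ketene should make the barrier moderate. The forecaster judged that the transition state would be early, dominated by the first bond and placed before the midpoint of the geometric change.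

Every number here has its terms: the level is B3LYP-D3(BJ)/def2-SVP in the gas phase and the energies are given in electronic energy, unless something else is named; a barrier is counted from the complex of the two partners. The charges are IAO charges and the bond orders are of Wiberg's kind, in the IAO basis.

How far apart do C4 and C7 stand, and C3 and C1? At 3% of the stretch of the path in which the bonds change the electronic energy at B3LYP-D3(BJ)/def2-SVP in the gas phase is 9.5 kcal/mol above the complex of the two partners, with C3-C1 at 2.92 Å (bond order 0.01), C4-C7 at 2.32 Å (0.12).

Where does the transition state stand on that stretch? The transition state comes at 42% of the stretch of the path in which the bonds change. The blind forecast that the transition state would be early does not hold: the two forming bonds have made 43% of their change in bond order at the transition state, on average: by that measure (under 40% early, over 60% late) it is central; where it lies on the way, in per cent of the stretch, is another measure.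

Do C4-C7 and C3-C1 change in step? The blind forecast that C4-C7 would change before C3-C1 along the path holds: along the path C4-C7 changes before C3-C1. C4-C7 is half changed at 31% of the stretch of the path in which the bonds change; C3-C1 is half changed at 60% of that stretch.

And what do C3 and C1 show once the stretch has reached its middle? At 50% of the stretch of the path in which the bonds change the electronic energy at B3LYP-D3(BJ)/def2-SVP in the gas phase is 18.8 kcal/mol above the complex of the two partners, with C3-C1 at 2.45 Å (bond order 0.32), C4-C7 at 1.60 Å (0.78).

The point at 50% of that stretch is not the path's end: its energy stands 67.8 kcal/mol above the minimum at the product end of the path. The calculation gives a -49.0 kcal/mol reaction energy in electronic energy between the minima at the two ends of the path at B3LYP-D3(BJ)/def2-SVP in the gas phase.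

How many stages does the path really have? The blind forecast that the path would run in two stages does not hold: the path has a single stage.

And how high is the climb, once it is tested? The computed answer is a barrier in electronic energy above the complex of the two partners at ωB97M-V/def2-TZVP//B3LYP-D3(BJ)/def2-SVP in the gas phase that comes to 23.7 kcal/mol. Beside it stands a barrier in electronic energy above the complex of the two partners at B3LYP-D3(BJ)/def2-SVP in the gas phase that comes to 19.6 kcal/mol. The blind forecast of 14.0 kcal/mol for the barrier in electronic energy above the complex of the two partners at B3LYP-D3(BJ)/def2-SVP in the gas phase came out 5.6 kcal/mol too low.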